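`c1nc(c[nH]1)C[C@H](Cc1ccccc1)[C:8](=O)[O-:7].C[CH2:4][Br:6]`

O7-C4 has to form and C4-Br6 has to break in the step drawn as `c1nc(c[nH]1)C[C@H](Cc1ccccc1)[C:8](=O)[O-:7].C[CH2:4][Br:6]>>[C:8]([C@H](Cc1nc[nH]c1)Cc1ccccc1)(=O)[O:7][CH2:4]C.[Br-:6]`. The change drawn is a displacement of halide from an alkyl halide by a carboxylate.

What sits on the reacting atoms? O7 is a carboxylate oxygen of the substrate with a formal negative charge, bonded to C8, which also bears a second oxygen. The carbon next to the carboxylate group carries a benzyl group and a methylene group linked to a five-membered ring with two nitrogen atoms. C4 is the methylene carbon of the bromoethane, bonded to a methyl group and to Br6.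

How long are the forming and the breaking bond at the saddle point? The optimised structure has 2.07 Å for O7-C4 and 2.46 Å for C4-Br6 at the saddle. For comparison, the two sides of the reaction have C4-Br6 at 1.98 Å at the reactant end and O7-C4 measuring 1.45 Å in the path's last minimum.

How do O7, C4 and Br6 line up at the transition state? The calculation puts an angle O7-C4-Br6 of 163° in the transition structure.

What do the bond orders say about that structure? Here, GFN2-xTB yielded both the charges and the Wiberg bond orders. The two bonds in question show a bond order of 0.31 for O7-C4 in the transition state and a bond order of 0.52 for C4-Br6. O7 also has its bond to C8 to consider, and that bond shows a bond order of 1.39 for C8-O7.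

Which partner gives electrons, and which receives them? The substrate has given up charge at the saddle point, and the bromoethane has taken up charge at the transition state.

How high does this saddle point stand? Behind the energies and coordinates stands OrbMol v2, a neural network potential. In what comes now, barriers start from the complex of both partners, in gas-phase free energy (1 atm, 298 K, Grimme's treatment of low modes), unless said otherwise. For this step, the calculation arrives at a barrier of 15.0 kcal/mol. The path began from one initial conformer. The potential approximates ωB97M-V with def2-TZVPD.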